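Take the structures first: `[O-][S@+](C[c:6]1ncc[c:3](OCC(F)(F)F)[cH:5]1)c1nc2cscc2[nH]1.[CH3:9]>>[O-][S@+](C[C:6]1=NC=C[C:3](OCC(F)(F)F)[C@@H:5]1[CH3:9])c1nc2cscc2[nH]1`.

The forecaster pictured the methyl radical attacking a ring carbon of the pyridine. The forecaster judged C5 to be the least activated kind of site on a pyridine for such a radical, since the spin could not land on nitrogen. The forecaster reasoned that a small radical of nearly neutral polarity would add much as it adds to benzene. It thought the oxygen on C3 would help the developing spin at C3 a little. It assumed the trifluoroethyl tail and the sulfinyl arm would make the ring slightly more receptive. The forecaster concluded that these effects would nearly cancel. The forecaster argued that joining two species would put a large entropy penalty on top of the electronic barrier. It expected the step to give off energy, and it judged that the transition state should be early. The forecaster inferred a long forming C5-C9 bond at that transition state.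

Now the drawing itself. The substrate carries a six-membered ring with one nitrogen. C3 bears the trifluoroethoxy group. C6 stands next to the ring nitrogen and bears a methylene arm to the sulfinyl sulfur, and that sulfur is also bonded to a fused ring system. C5 carries a hydrogen and is bonded to both C3 and C6. Between the two sides of the drawing, C5-C9 forms, and C6-C5 and C5-C3 each drop to a single bond.

In kind, the step is an attack of a small carbon radical at a ring carbon of a six-membered aromatic ring.

OrbMol v2 (a neural network potential) supplied both geometries and energies.

The measure is gas-phase free energy (low modes after Grimme, 1 atm and 298 K), from the separate molecules.

What does the energy balance look like? This step has a reaction energy that comes to -3.5 kcal/mol between the isolated, relaxed molecules of the two sides. And how high is the climb? It comes out as a barrier of 18.6 kcal/mol. The blind forecast of 17.0 kcal/mol for the barrier came out 1.6 kcal/mol too low. The path began from a single initial conformer.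

Now the bonds around C5. The two ring bonds come in with a C5-C3 length of 1.39 Å at the path's reactant end and C6-C5 measuring 1.39 Å at the path's reactant end. Next comes C5-C3 measuring 1.41 Å at the saddle, alongside C6-C5 measuring 1.42 Å in the transition structure. The same two bonds then give a C5-C3 length of 1.49 Å at the end of the path and C6-C5 measuring 1.51 Å at the product end of the path, with the new bond at C5-C9 measuring 1.55 Å at the product end. The new bond itself shows a C5-C9 distance of 2.19 Å at the saddle. The forecast of 2.29 Å for C5-C9 came out 0.10 Å too long. The potential imitates ωB97M-V with def2-TZVPD. A correction fitted to DFT on related steps raised the energy of the separated reactants by four tenths of a kcal/mol.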